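Two bonds have to break in `COC(=O)[C:5]1=[C:1](Br)[O:7][C:10](=[O:2])[C:9]1=[O:4]>>COC(=O)[C:5]([C:1](Br)=[O:7])=[C:9]=[O:4].[C-:10]#[O+:2]`: O7-C10 and C10-C9. I read the rest off the drawing. The ring has five atoms: C5, C1, O7, C10 and C9. Cutting it at those two bonds takes C10 out with O2, and that pair leaves as carbon monoxide. O7 stays on C1, and O7-C1 rises to a double bond. C5-C1 drops to a single bond. C9-C5 rises to a double bond, and C10-O2 rises to a triple bond. C9 ends up bonded to C5 and O4 alone. C1 keeps its bromine, and C5 keeps the ester group. One molecule goes in and two come out. The step drawn here, read from left to right, is a loss of carbon monoxide from a furan-2,3-dione to an alpha-oxoketene.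

Now the cost. The saddle point and the minima on both sides were optimised at B3LYP-D3(BJ)/def2-SVP. Every other level here is a single point on those geometries. How far does the barrier differ from level to level? Which way does each change of level push it? What happens to the energy between the two sides? Energies are given in electronic energy at B3LYP-D3(BJ)/def2-SVP in the gas phase, unless something else is named, and a barrier is counted from the reactant at its lowest located minimum.

I take the shifts one at a time. The basis set alone changes in the first step. In electronic energy in the gas phase, the change from B3LYP-D3(BJ)/def2-SVP to B3LYP-D3(BJ)/6-31G(d)//B3LYP-D3(BJ)/def2-SVP lowers the barrier, counted from the reactant at its lowest located minimum, by 1.5 kcal/mol. Now functional and basis set both change. In electronic energy in the gas phase, the change from B3LYP-D3(BJ)/def2-SVP to PBE0-D3(BJ)/def2-TZVP//B3LYP-D3(BJ)/def2-SVP raises the barrier, counted from the reactant at its lowest located minimum, by 4.0 kcal/mol. The last change brings in a third functional. In electronic energy in the gas phase, the change from B3LYP-D3(BJ)/def2-SVP to ωB97M-V/def2-TZVP//B3LYP-D3(BJ)/def2-SVP moves the barrier, counted from the reactant at its lowest located minimum, by 0.3 kcal/mol, which counts as about the same.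

I have the directions. Now I want the barriers themselves, in the same order. I write down a barrier in electronic energy above the reactant at its lowest located minimum at B3LYP-D3(BJ)/def2-SVP in the gas phase that comes to 21.0 kcal/mol. Beside it I set a barrier in electronic energy above the reactant at its lowest located minimum at B3LYP-D3(BJ)/6-31G(d)//B3LYP-D3(BJ)/def2-SVP in the gas phase that comes to 19.5 kcal/mol. Then comes a barrier in electronic energy above the reactant at its lowest located minimum at PBE0-D3(BJ)/def2-TZVP//B3LYP-D3(BJ)/def2-SVP in the gas phase that comes to 25.0 kcal/mol. I close the row with a barrier in electronic energy above the reactant at its lowest located minimum at ωB97M-V/def2-TZVP//B3LYP-D3(BJ)/def2-SVP in the gas phase that comes to 21.3 kcal/mol.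

One question is still open, and it concerns the two ends of the step. On the right stand two molecules, the alpha-oxoketene and carbon monoxide. On the left stands the furan-2,3-dione. I keep the same order of levels here too. My starting entry is a reaction energy in electronic energy between the separate, relaxed molecules of the two sides at B3LYP-D3(BJ)/def2-SVP in the gas phase that comes to 6.0 kcal/mol. The basis-set change gives me a reaction energy in electronic energy between the separate, relaxed molecules of the two sides at B3LYP-D3(BJ)/6-31G(d)//B3LYP-D3(BJ)/def2-SVP in the gas phase that comes to 5.8 kcal/mol. Next I note a reaction energy in electronic energy between the separate, relaxed molecules of the two sides at PBE0-D3(BJ)/def2-TZVP//B3LYP-D3(BJ)/def2-SVP in the gas phase that comes to 10.0 kcal/mol. The third functional brings me to a reaction energy in electronic energy between the separate, relaxed molecules of the two sides at ωB97M-V/def2-TZVP//B3LYP-D3(BJ)/def2-SVP in the gas phase that comes to 1.1 kcal/mol.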